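The bonds that have to be made and broken are named here by their atom labels, on the reaction as drawn: `C/[N:9]=[C:2](\c1ccccc1F)[N:8]=[N+:5]=[N-:7]>>C[n:9]1[c:2](-c2ccccc2F)[n:8][n:5][n:7]1`. As drawn, from left to right, this step is an azide-tetrazole ring closure. N9-N7 is the one bond that forms. Nothing in the drawing breaks outright: every atom of the azide chain stays attached to its neighbour, and the other changes are changes of bond order. The reactant is an open chain built around C2, which carries the fluorophenyl ring, a double bond to N9 and a single bond to N8. N9 carries a methyl group, and the N9-C2 double bond is drawn with that methyl group cis to the fluorophenyl ring. The fluorine stands on the ring carbon ortho to the one attached to C2. N8 opens the azide chain: it is double-bonded to N5, which bears the formal positive charge, and N5 is double-bonded to the terminal N7, which bears the formal negative charge. The new N9-N7 bond joins the end of that chain to the methyl-bearing nitrogen, so a ring of five atoms closes: N9, C2, N8, N5 and N7. C2-N8, single in the reactant, gains double-bond character. N9-C2 and N8-N5, double in the reactant, drop to single bonds when the ring is written with localised bonds. N5-N7 remains a link of the ring. The product is a neutral tetrazole with the formal charges gone, and its ring carries the methyl group on N9 and the fluorophenyl ring on C2. The geometries come from B3LYP-D3(BJ)/def2-SVP; the barriers, electronic energies in the gas phase, count from the reactant at its lowest located minimum. The barrier of this step: 13.4 kcal/mol at B3LYP-D3(BJ)/def2-SVP; 14.0 kcal/mol at ωB97M-V/def2-TZVP; the move, +0.6 kcal/mol. Of its class 355 steps are computed alike: for them that move has a median of -0.4 kcal/mol, and eight of ten lie between -1.0 kcal/mol and +0.8 kcal/mol: this step lies inside that span. A small median move, -0.4 kcal/mol: on a next step of this class computed alike allow for 1.2 kcal/mol around the barrier at B3LYP-D3(BJ)/def2-SVP with the median added: so near the sum came to the barrier at ωB97M-V/def2-TZVP in eight of ten or more of these steps. Held against this step: the sum, 13.0 kcal/mol, lies 1.0 kcal/mol from the barrier at ωB97M-V/def2-TZVP, 14.0 kcal/mol: inside the allowance.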